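How high is the barrier, and how long is the forming bond at the transition state, in the step `c1(F)ccc(-n2c3OC(=C([C@@H](c3c(C(F)(F)F)n2)[c:2]2scc[cH:9]2)C#N)N)cc1.[CH3:8]>>c12n(nc(c1[C@@H]([C:2]1SC=C[C@H:9]1[CH3:8])C(C#N)=C(O2)N)C(F)(F)F)-c1ccc(cc1)F`?

The substrate carries a five-membered ring that holds one sulfur atom. In that ring, C2 is bonded to sulfur and bears the saturated carbon of the pyran ring, and its neighbour C9 bears one hydrogen. C8 is the carbon of the methyl radical. As drawn, the step is an addition of a small carbon radical to a ring carbon of a five-membered aromatic ring. One new bond appears, C9-C8, and no bond breaks. C2-C9 falls to a single bond. In the product as drawn, C9 is tetrahedral and C2 carries the unpaired electron.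

The forecaster judged attack at C9 to be poorer than attack at the alpha carbon. It reasoned that the radical on C2 would be conjugated mainly with sulfur and would extend less into the remaining ring double bond. The barrier should therefore resemble that for addition to benzene and should exceed that for alpha attack. The forecaster assumed that the saturated carbon would insulate the ring from the pyrazole and cyano groups. The forecaster reasoned that a nearly neutral methyl radical would have an early, reactant-like transition state. The forming bond C9-C8 should then be typical of methyl addition to a ring carbon.

The optimised transition state shows C9-C8 measuring 2.18 Å at the saddle point and C2-C9 measuring 1.39 Å in the transition state. The guess of 2.29 Å for C9-C8 is 0.11 Å longer than the calculated value. The reactant side has C2-C9 at 1.36 Å in the path's first minimum. The product side shows C9-C8 measuring 1.54 Å in the path's last minimum and C2-C9 measuring 1.50 Å at the product end.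

Now the energies: barriers count from the separate molecules, as gas-phase electronic energy. Geometries and energies are those of OrbMol v2, a neural network potential. The addition faces a 7.8 kcal/mol barrier. The blind forecast of 9.5 kcal/mol for the barrier lies 1.7 kcal/mol over the calculated value. The step as a whole has a reaction energy that comes to -19.1 kcal/mol between the separate, relaxed molecules of the two sides. A single initial conformer lies behind the barrier. The potential was built to copy ωB97M-V/def2-TZVPD. The energy of the separated reactants was raised by four tenths of a kcal/mol, to match DFT on similar steps.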